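`C=[C:3](O[C:2](=O)[OH:6])[C:9](C)=O`

Four atoms, C2, C3, C9 and O6, make up the ring in which the bonds change at the saddle point of this step: `C=[C:3](O[C:2](=O)[OH:6])[C:9](C)=O>>C[C:9](=O)[OH:6].C=[C:3]1O[C:2]1=O`. The steps classed with this one are steps that start from one molecule, taken from two public data sets and computed anew; they share one pattern of bonds with it: a carbon-carbon bond forms, a carbon-oxygen bond forms, a carbon-carbon bond breaks and a carbon-oxygen bond breaks. Of a structure only the changing bonds, and which of them have an atom in common, decide on membership; 10 non-hydrogen atoms is the largest member's size.

The reactant is one open-chain molecule, a monoester of carbonic acid whose ester oxygen stands on an alkene carbon. That alkene carbon is C3: it carries a double bond to a methylene end, a single bond to the ester oxygen and a single bond to C9. C9 is a ketone carbon, with a carbonyl oxygen and a methyl group beside its bond to C3. C2 is the carbonic acid carbon: it carries a carbonyl oxygen, the ester oxygen that bridges it to C3, and O6, the oxygen of the hydroxyl group. C2 and C3 share no direct bond in the reactant; they are linked through the bridging oxygen. C9 and O6 are linked only through C3, the bridging oxygen and C2. C3-C9 breaks and C2-O6 breaks, and the one molecule gives two. C9-O6 forms, and C9 now bears the hydroxyl group in acetic acid, `C[C:9](=O)[OH:6]`. C2-C3 forms and closes a three-membered ring of C2, C3 and the bridging oxygen in `C=[C:3]1O[C:2]1=O`, where C2 bears C3 in the place of O6 and C3 bears C2 in the place of C9.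

Both barriers count from the minimum at the reactant end of the path, at B3LYP-D3(BJ)/def2-SVP, with geometries and harmonic frequencies of that level, as an ideal gas at 298.15 K and 1 atm; in this class one molecule passes through the saddle point. To the electronic barrier are added the changes in zero-point energy and thermal enthalpy and the entropy term, which is minus the temperature times the change in entropy. This step's barrier is 98.6 kcal/mol in electronic energy and 96.2 kcal/mol in free energy: a correction of -2.4 kcal/mol. Among 92 steps of this class the correction runs from -6.5 kcal/mol to -2.4 kcal/mol in four cases of five, with -4.9 kcal/mol as its median; the step told here lies at the upper end of that range. The rule to carry over: electronic barrier less 4.9 kcal/mol gives the barrier in free energy, within 2.5 kcal/mol for at least four in five counted steps. On this step the rule predicts 93.7 kcal/mol, the calculation finds 96.2 kcal/mol, 2.5 kcal/mol away, inside the margin.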